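What happens to the bonds of this four-membered ketone when it opens, in `O=[C:3]1[CH:5]=[C:4](c2ccccc2)[C@H:6]1c1ccncc1>>O=[C:3]=[CH:5]/[C:4](c1ccccc1)=[CH:6]\c1ccncc1`?

As drawn, from left to right, this step is an electrocyclic ring opening of a cyclobutenone to a vinylketene.

Let us begin with the bonds, by their labels. One bond breaks, C3-C6, and no bond forms. Three bonds change their order. C3-C5 rises to a double bond. C4-C6 rises to a double bond. C5-C4 drops to a single bond. Every atom of the reactant is found in the product, and nothing enters or leaves.

Now look at the reactant with those labels in hand. Its ring has four members: C3, C5, C4 and C6. C3 is the carbonyl carbon, and its oxygen stands outside the ring. C3 is bonded to C5 on one side and to C6 on the other. C5 carries one hydrogen and shares the ring double bond with C4. C4 carries a phenyl group. C6 is the one saturated carbon of the ring. It carries one hydrogen and a pyridyl ring, attached through the carbon opposite the pyridine nitrogen, and it is drawn as a stereocentre. The two aromatic groups therefore stand on neighbouring ring atoms, C4 and C6.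

The product is an open chain, and what is new in it are two double bonds. C3 now bears its oxygen and C5, each by a double bond, and this is the ketene unit. C6 now has a double bond to C4 and bears its hydrogen and the pyridyl ring, and its stereocentre is gone. C5 keeps its hydrogen and links the ketene unit to that new alkene, while C4 keeps the phenyl group.

Both barriers count from the minimum at the reactant end of the path, at B3LYP-D3(BJ)/def2-SVP, with geometries and harmonic frequencies of that level, as an ideal gas at 298.15 K and 1 atm; in this class one molecule passes through the saddle point.

Added here are the changes in zero-point energy and thermal enthalpy and the entropy term, which is minus the temperature times the change in entropy.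

This reaction's barrier: 23.7 kcal/mol in electronic energy, 22.5 kcal/mol in free energy; the correction is -1.2 kcal/mol.

Four in five of 96 counted reactions of the class show a correction from -2.0 kcal/mol to -1.0 kcal/mol, median -1.4 kcal/mol; here it lies inside that range.

Among these reactions a correction of -1.4 kcal/mol brought the electronic barrier to the one in free energy, within a margin of 0.6 kcal/mol, in at least four cases in five.

What the median correction gives here, 22.3 kcal/mol, misses the computed 22.5 kcal/mol by 0.2 kcal/mol: inside the margin.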